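`O=[C:6]=[CH:1]Br.COC[CH:3]=[O:4]`

The bonds that have to change are C1-C3, C6-O4, C1-C6 and C3-O4, all labelled in this reaction: `O=[C:6]=[CH:1]Br.COC[CH:3]=[O:4]>>COC[C@H:3]1[C@@H:1](Br)[C:6](=O)[O:4]1`. The step drawn here, read from left to right, is a [2+2] cycloaddition of a ketene with a carbonyl compound to a beta-lactone.

Left-hand molecule: `O=[C:6]=[CH:1]Br` is bromoketene. C6 is the central ketene carbon, doubly bonded to an unlabelled oxygen on one side and to C1 on the other. C1 is the end carbon, and it carries one bromine and one hydrogen. The right-hand molecule, `COC[CH:3]=[O:4]`, is methoxyacetaldehyde. C3 is its aldehyde carbon, with one hydrogen and a methoxymethyl group on it, and O4 is the aldehyde oxygen, doubly bonded to C3. The methoxy oxygen and its methyl carbon carry no labels, and none of their bonds changes.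

Two bonds form: C1-C3 joins the end carbon of the ketene to the aldehyde carbon, and C6-O4 joins the central ketene carbon to the aldehyde oxygen. No bond breaks outright. C1-C6 drops to a single bond, and C3-O4 drops to a single bond. The double bond from C6 to its unlabelled oxygen stays as drawn.

The product, `COC[C@H:3]1[C@@H:1](Br)[C:6](=O)[O:4]1`, has a new four-membered ring made of C1, C3, O4 and C6, a lactone ring. In it C6 bears the ring oxygen O4 and its carbonyl oxygen, C1 bears the bromine and a hydrogen, C3 bears the methoxymethyl group and a hydrogen, and both C1 and C3 are drawn as stereocentres.

Geometries from B3LYP-D3(BJ)/def2-SVP; on them electronic energies in the gas phase, barriers from the separated molecules. 20.6 kcal/mol at B3LYP/def2-SVP, 14.2 kcal/mol at B3LYP-D3(BJ)/def2-SVP: this step's barrier moves by -6.4 kcal/mol between the two. The 357 steps of its class computed alike show -5.8 kcal/mol in the median for that change, eight of ten between -7.6 kcal/mol and -4.4 kcal/mol: this step lies inside that span. A next step of this class computed alike: its barrier at B3LYP/def2-SVP plus the class's median, give or take 1.8 kcal/mol, is what to expect at B3LYP-D3(BJ)/def2-SVP: it held in eight of ten or more of these steps. For this step too the sum came within the allowance: 14.8 kcal/mol, 0.6 kcal/mol from its barrier at B3LYP-D3(BJ)/def2-SVP.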